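We begin with the bonds that form and break, and we put the whole step on the board: `[Pd+:1]<-1(<-[P:5](CCC[P:2]1(c1ccccc1)c1ccccc1)(c1ccccc1)c1ccccc1)[CH2:4][CH2:6]c1ccc(cc1C)OCc1nnn(Cc2c(N)nc(nc2)C)c1>>[PdH+:1]<-1<-2(<-[CH2:4]=[CH:6]2c2ccc(OCc3nnn(Cc4c(N)nc(nc4)C)c3)cc2C)<-[P:5](c2ccccc2)(c2ccccc2)CCC[P:2]1(c1ccccc1)c1ccccc1`. By the drawing, Pd1-H6 forms, and C6-H6 breaks; C6 joins Pd1 as part of the bound alkene. In kind, the step is a beta-hydride elimination at cationic palladium. Next we read the metal in the starting drawing. At the start Pd1 carries bis(diphenylphosphino)propane. P2 and P5 each keep their pair of phenyl rings throughout the step, and the chain between them stays intact. The remaining carbon on Pd1 is C4, a methylene group, and its neighbour C6 carries H6 together with an aryl ring. That ring bears a methyl group and an ether arm, and the arm runs on through a triazole to an aminopyrimidine with its own methyl group. All of this tail rides along unchanged from the start to the end, and we set it aside. The source of the energies and coordinates is the neural network potential OrbMol v2. With the tail parked, the drawing leaves us some questions. Does H6 feel the metal before it leaves C6? At the start H6 and C6 are held by Pd1 in an agostic contact that is not drawn. What lies across from each phosphorus atom on Pd1? On Pd1, C4 lies opposite P2 at the start and the former H6 opposite P5 at the end, and no rearranged form was computed. We turn to the shape at the three points. How far has H6 travelled by the saddle point? C6-H6 passes from 1.20 Å at the start to 1.68 Å in the transition structure. At the transition state Pd1-H6 is 1.60 Å, at the end 1.56 Å. What happens meanwhile to the carbon pair on the metal? Pd1-C6 goes from 2.32 Å at the start to 2.29 Å at the saddle point. Pd1-C4 passes from 2.03 Å at the start to 2.14 Å at the saddle point and to 2.29 Å at the end. Is the alkene taking form in the chain between those carbons? At the transition state C4-C6 is 1.41 Å; it is 1.49 Å at the start and 1.37 Å at the end. How do the phosphorus atoms answer as H6 arrives on Pd1? At the start Pd1-P5 is 2.25 Å, at the saddle point 2.33 Å, at the end 2.37 Å. Pd1-P2 is 2.36 Å at the start, 2.30 Å at the saddle and 2.25 Å at the end. What does this passage cost us, and where does it land? OrbMol v2 aims to copy ωB97M-V/def2-TZVPD, and a small network taught at that level on similar steps corrected its electronic energies. The whole holds one positive charge in all, and the counterion was left out. The scale is gas-phase electronic energy, from the starting form. On our energy axis we mark a saddle point 4.2 kcal/mol above the start. The barrier rests on one starting conformer. The step ends 2.5 kcal/mol above its start. How much margin do these figures leave us? One barrier of the step, forward or back, lies near the method's error. What does the ledger leave aside? Zero-point energy is not part of the electronic energies, and a hydrogen moves in this step. We draw a box around what stands on the board. The other steps of the cycle were not calculated.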